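What does the barrier of this step, `C[C:6](N)=[O:1].C[CH:2](O)O>>C[C@:6](N)([OH:1])[C:2](C)(O)O`, come to in two kinds of calculation, and what do I allow for on a next step of the same class?

Two bonds have to be made, C2-C6 and H2-O1, and one has to be broken, C2-H2, while C6-O1 drops to a single bond. The steps of its class are taken from two public data sets and computed anew: those in which the same pattern of bonds between the same elements forms, breaks and changes in order.

Let us take the two molecules in turn. The partner with the carbonyl group is acetamide. Its C6 carries a methyl group, an amino group and a double bond to O1, and O1 has no other neighbour. The second partner is acetaldehyde hydrate. Its C2 carries a methyl group, two hydroxyl groups and one hydrogen, H2. Neither molecule contains a ring, and every atom on both sides of the reaction is drawn without a formal charge.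

Now put the two side by side. C2 is the carbon that gives up H2, and C6 is the carbon that receives C2 as a new neighbour. O1 is the atom that receives H2. At the saddle point the reacting atoms form a ring of four atoms: C2, C6, O1 and H2, in that order around the ring. The methyl groups, the amino group and the two hydroxyl groups stand outside that ring, and each keeps its bond to its carbon as drawn.

The two molecules end up as one. What is new in the product is a chain of four carbons, joined at C2-C6, and a hydroxyl group made of O1 and H2 on C6, which also keeps its methyl and amino groups. C2 now bears its methyl group, its two hydroxyl groups and C6.

Geometries from B3LYP-D3(BJ)/def2-SVP; on them electronic energies in the gas phase, barriers from the separated molecules. From M06-2X/def2-TZVP to ωB97M-V/def2-TZVP this step's barrier goes from 77.6 kcal/mol to 78.2 kcal/mol: by +0.6 kcal/mol. Of its class 89 steps are computed alike: for them that move has a median of +0.6 kcal/mol, and eight of ten lie between -0.9 kcal/mol and +1.2 kcal/mol: this step lies inside that span. For a next step of this class computed alike: add the class's median to the barrier at M06-2X/def2-TZVP and allow for 1.5 kcal/mol: in eight of ten or more of these steps the sum lay that near the barrier at ωB97M-V/def2-TZVP. For this step too the sum came within the allowance: 78.2 kcal/mol, 0.0 kcal/mol from its barrier at ωB97M-V/def2-TZVP; without the median added the miss is 0.6 kcal/mol; this step is one of the 89 steps counted.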